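Both reactions start from the same nitrile sulfide, `COC(=O)C[C:9]#[N+:5][S-:1]`, whose sulfur S1 and carbon C9 are the two ends that take up new bonds; C9 also carries the methylene group with the methyl ester. Its partner is a terminal alkyne, either `[CH:6]#[C:8]C(F)(F)F`, the trifluoromethyl member, or `[CH:6]#[C:8]c1ccoc1`, the 3-furyl member. In both, C9-C8 forms and S1-C6 forms in the same step. The one group that differs sits directly on C8, an atom that gains a bond, while C6 carries only its hydrogen. The drawn product holds a five-membered ring with the ester side chain on one carbon and the varied group on the neighbouring carbon.

The forecaster pictured S1 as the nucleophilic end of the dipole, with donation into the empty orbital of the alkyne as the main interaction. It expected the trifluoromethyl group to pull that orbital down by induction and to make C6 distinctly electrophilic. The forecaster reasoned that S1 would then meet a well-matched site at C6. The 3-furyl ring was thought to conjugate with the alkyne and to raise its empty orbital. The forecaster argued that this ring would not activate C6 toward sulfur and would give up part of its conjugation on the way to the ring geometry. The forecaster concluded that the trifluoromethyl alkyne would react over the lower barrier, and it thought the gap could be put at a definite figure.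

Energies are given in electronic energy at ωB97M-V/def2-TZVP//B3LYP-D3(BJ)/def2-SVP in the gas phase, unless something else is named, and a barrier is counted from the separated molecules. For the order of the two members, the blind forecast that the trifluoromethyl member would have the lower barrier holds: the barrier in electronic energy above the separated molecules at ωB97M-V/def2-TZVP//B3LYP-D3(BJ)/def2-SVP in the gas phase for the trifluoromethyl member, 5.5 kcal/mol, is lower than that for the 3-furyl member, 9.0 kcal/mol. In the calculation, the barrier in electronic energy above the separated molecules at ωB97M-V/def2-TZVP//B3LYP-D3(BJ)/def2-SVP in the gas phase of the 3-furyl member lies 3.5 kcal/mol above that of the trifluoromethyl member. The blind forecast of 3.0 kcal/mol for the gap by which the trifluoromethyl member would lie below the other, both barriers taken in electronic energy above the separated molecules at ωB97M-V/def2-TZVP//B3LYP-D3(BJ)/def2-SVP in the gas phase, came out 0.5 kcal/mol too small, which counts as a hit.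

The transition states come next, one forming bond at a time. The charges are IAO charges and the bond orders are of Wiberg's kind, in the IAO basis, at B3LYP-D3(BJ)/def2-SVP. The varied group stands on C8. The bond to ask about next is C9-C8. C9-C8 at the transition state of the 3-furyl member, 2.35 Å, is shorter than that bond at the transition state of the trifluoromethyl member, 2.40 Å. The other forming bond lies at the terminal carbon, where S1-C6 at the transition state of the 3-furyl member, 2.63 Å, is shorter than that bond at the transition state of the trifluoromethyl member, 2.67 Å. How far along do the two members stand overall? The transition state is early in both members. On the evenness of the two bonds, at the transition state of the 3-furyl member, S1-C6 and C9-C8 are about equally far along. The step ends in the ring product, and the reaction energy in electronic energy between the separate, relaxed molecules of the two sides at ωB97M-V/def2-TZVP//B3LYP-D3(BJ)/def2-SVP in the gas phase for the trifluoromethyl member, -95.4 kcal/mol, is lower than that for the 3-furyl member, -89.5 kcal/mol.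

Charges at the transition state remain. The two members are about the same in the charge on C9 and the charge on S1, all at the transition state. What differs lies on the two alkyne carbons. At C8, which bears the varied group, the charge on C8 at the transition state of the 3-furyl member, -0.08 e, is more positive than that at the transition state of the trifluoromethyl member, -0.16 e. At C6, which bears the hydrogen, the charge on C6 at the transition state of the 3-furyl member, -0.20 e, is more negative than that at the transition state of the trifluoromethyl member, -0.14 e. Does the charge on C6 go along with the barrier in this pair? In this pair the lower barrier in electronic energy above the separated molecules at ωB97M-V/def2-TZVP//B3LYP-D3(BJ)/def2-SVP in the gas phase goes with the less negative charge on C6 at the transition state.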